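The methoxy member: `CO[C:2]([C:7](C)=[CH2:8])=[CH2:3].FC[CH:9]=[O:4]>>CO[C:2]1=[C:7](C)[CH2:8][C@H:9](CF)[O:4][CH2:3]1`. The methoxycarbonyl member: `COC(=O)[C:2]([C:7](C)=[CH2:8])=[CH2:3].FC[CH:9]=[O:4]>>COC(=O)[C:2]1=[C:7](C)[CH2:8][C@@H:9](CF)[O:4][CH2:3]1`. The pair shown is made of two reactions of a single class: each time, from left to right as drawn, a hetero-Diels-Alder reaction of a diene with a heterodienophile.

One group separates the two reactions, and it stands on C2: the methoxy member has a methoxy group there, bound through its oxygen, and the methoxycarbonyl member has a methoxycarbonyl group, bound through its carbonyl carbon. In both members the left-hand side holds two molecules. One is the diene, with C3 double-bonded to C2, C2 singly bonded to C7, and C7 double-bonded to C8. The other is the aldehyde, with C9 double-bonded to O4 and a fluoromethyl group on C9. The right-hand side holds one molecule, a six-membered ring of C2, C7, C8, C9, O4 and C3. Two new bonds close that ring: C8-C9 and C3-O4. C2-C3, C8-C7 and C9-O4 each drop to a single bond, and C7-C2 rises to a double bond. On the left-hand side, the changed group sits on a diene carbon, C2, whose bonds to C3 and C7 both change. On the right-hand side, it sits on that same atom, now a ring carbon, next to C3 with its new bond to O4. C8 and C9 lie further off.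

Lower means further towards the negative; at 1.0 kcal/mol or less apart, two reaction energies are too close to call; structures are not part of the comparison: reactants and products are those optimised at B3LYP-D3(BJ)/def2-SVP for both levels; neither the kind of energy nor the medium changes: each number is an electronic reaction energy in the gas phase; both reaction energies are defined alike: the difference between the separate, relaxed molecules of the two sides, with the left-hand side subtracted. At B3LYP/def2-SVP the methoxy member shows a reaction energy of -21.4 kcal/mol, the methoxycarbonyl member one of -30.4 kcal/mol, so that the methoxycarbonyl member lies 9.0 kcal/mol lower. Taken at B3LYP-D3(BJ)/def2-SVP, the reaction energy is -26.7 kcal/mol in the methoxy member's case and -35.8 kcal/mol in the methoxycarbonyl member's; the two differ by 9.1 kcal/mol, with the methoxycarbonyl member the lower. Subtracting the methoxy member's reaction energy from the methoxycarbonyl member's gives the energy of a formal exchange: the methoxycarbonyl member's reaction forwards, the methoxy member's backwards. On going from B3LYP/def2-SVP to B3LYP-D3(BJ)/def2-SVP the reaction energy of the methoxy member shifts by -5.3 kcal/mol, the one of the methoxycarbonyl member by -5.4 kcal/mol; with its sign, the difference is -9.0 kcal/mol before and -9.1 kcal/mol after the change, 0.1 kcal/mol apart. From 1,358 reactions of this class 1,499 pairs were formed and counted: the median shift of a reaction energy is 6.8 kcal/mol in size, the median change of a difference 0.4 kcal/mol; eight in ten differences change by 1.3 kcal/mol or less; of 1,148 pairs with a lower member at B3LYP/def2-SVP, that member is still the lower at B3LYP-D3(BJ)/def2-SVP in 1,013, the other one in 6, and the call is too close in 129; the pairs counted for the class include this pair. For a pair of the class that was not counted, the difference at B3LYP-D3(BJ)/def2-SVP can be put equal to the one at B3LYP/def2-SVP, a rule that is off by 1.3 kcal/mol or less eight times out of ten; the lower member stays the lower in 1,013 of 1,148 pairs that can be ranked; a difference changes by 0.4 kcal/mol in the median, a reaction energy on its own shifts by 6.8 kcal/mol: at least twice as much; the counts compare one setting with the other and give no verdict on either level. The rule, applied to this pair, misses by 0.1 kcal/mol, within the 1.3 kcal/mol allowed; the methoxycarbonyl member stays the lower member, at B3LYP/def2-SVP and at B3LYP-D3(BJ)/def2-SVP.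

How often such an estimate holds was counted on some computed cases of the class; for further cases it may hold less often.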